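Student: In `Cl/[CH:5]=[C:7](c1ccccc1)/[CH:9]=[CH:6]\[CH:1]=[CH:8]/[CH3:10]>>Cl[CH2:5]/[C:7](c1ccccc1)=[CH:9]\[CH:6]=[CH:1]/[CH:8]=[CH2:10]`, how high is the barrier, and how far does that number differ from one level of theory to the next?

Tutor: Begin with the bonds. H10-C5 forms and H10-C10 breaks. C10 is the methyl carbon at one end of the open chain, and C5 is the carbon bearing chlorine at the other end; counting along the chain from C10 to C5 gives seven carbons. The double bonds change places as well: C7-C5 drops to a single bond, C9-C7 rises to a double bond, C6-C9 drops to a single bond, C1-C6 rises to a double bond, C8-C1 drops to a single bond, and C10-C8 rises to a double bond. C7 carries the phenyl group on both sides of the arrow. As drawn, from left to right, this step is a [1,7]-sigmatropic hydrogen shift.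

The saddle point and the minima on both sides were optimised at B3LYP-D3(BJ)/def2-SVP, and every other level here is a single point on those geometries. That leaves three questions. How high is the barrier at the level of the geometries? What do the other two levels give? And how large is each shift against the level of the geometries?

The level is B3LYP-D3(BJ)/def2-SVP in the gas phase and the energies are given in electronic energy, unless something else is named; a barrier is counted from the reactant at its lowest located minimum. For this hydrogen to pass from C10 to C5, the calculation has a 22.8 kcal/mol barrier in electronic energy above the reactant at its lowest located minimum at B3LYP-D3(BJ)/def2-SVP in the gas phase. Take the next level by name, on those same geometries, and the result is a 25.2 kcal/mol barrier in electronic energy above the reactant at its lowest located minimum at ωB97X-D/def2-SVP//B3LYP-D3(BJ)/def2-SVP in the gas phase. Keep that functional, change the basis set, and the answer is a 27.2 kcal/mol barrier in electronic energy above the reactant at its lowest located minimum at ωB97X-D/def2-TZVP//B3LYP-D3(BJ)/def2-SVP in the gas phase.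

Now look at the two ends of the step, the reactant and the product. Here the computed value is a reaction energy of -2.3 kcal/mol in electronic energy between the separate, relaxed molecules of the two sides at B3LYP-D3(BJ)/def2-SVP in the gas phase. The first of the single-point levels gives a reaction energy of -1.0 kcal/mol in electronic energy between the separate, relaxed molecules of the two sides at ωB97X-D/def2-SVP//B3LYP-D3(BJ)/def2-SVP in the gas phase. The second gives a reaction energy of -1.4 kcal/mol in electronic energy between the separate, relaxed molecules of the two sides at ωB97X-D/def2-TZVP//B3LYP-D3(BJ)/def2-SVP in the gas phase.

That brings us back to the barrier and your second question, taken in the same order of levels. In electronic energy in the gas phase, the change from B3LYP-D3(BJ)/def2-SVP to ωB97X-D/def2-SVP//B3LYP-D3(BJ)/def2-SVP raises the barrier, counted from the reactant at its lowest located minimum, by 2.4 kcal/mol. For the remaining level, in electronic energy in the gas phase, the change from B3LYP-D3(BJ)/def2-SVP to ωB97X-D/def2-TZVP//B3LYP-D3(BJ)/def2-SVP raises the barrier, counted from the reactant at its lowest located minimum, by 4.3 kcal/mol.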